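Note to self: one saddle point, six levels. Start from the drawing: `Cl[C:4]([CH:1]=[CH2:5])=[CH2:6].CC/[CH:7]=[N:8]/C>>CC[C@@H:7]1[CH2:6][C:4](Cl)=[CH:1][CH2:5][N:8]1C`. The chlorine sits on C4, an inner carbon of the diene, directly beside the methylene end C6. The other end, C5, is also a methylene, joined to C1, which carries one hydrogen. On the other molecule, C7 carries an ethyl group and one hydrogen, N8 carries a methyl group, and C7 and N8 are joined by a double bond. Two bonds form: C6-C7 and C5-N8. C4-C1 rises to a double bond. C6-C4 drops to a single bond. C1-C5 drops to a single bond. C7-N8 drops to a single bond. The product is a six-membered ring of C7, C6, C4, C1, C5 and N8, with the chlorine still on C4.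

As drawn, from left to right, this step is a hetero-Diels-Alder reaction of a diene with a heterodienophile.

The saddle point and the minima on both sides were optimised at B3LYP-D3(BJ)/def2-SVP, and every other level here is a single point on those geometries. At the saddle point the reacting atoms form a ring of six atoms, and the transition state is exo. How high is the barrier to making C6-C7 and C5-N8? How far does that number differ from level to level? And what happens to the reaction energy? Here the level is B3LYP-D3(BJ)/def2-SVP in the gas phase, energies are told in electronic energy and a barrier is measured from the separated molecules, save where something else is named.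

Shifts first, each one counted from the geometry's own level. Begin with the single point on the smallest basis set name in the series: going from B3LYP-D3(BJ)/def2-SVP to B3LYP/6-31G(d)//B3LYP-D3(BJ)/def2-SVP, in electronic energy in the gas phase, raises the barrier, counted from the separated molecules, by 9.2 kcal/mol (this shift includes the effect of dropping the dispersion correction). Second case: going from B3LYP-D3(BJ)/def2-SVP to B3LYP-D3(BJ)/def2-TZVP//B3LYP-D3(BJ)/def2-SVP, in electronic energy in the gas phase, raises the barrier, counted from the separated molecules, by 3.6 kcal/mol. Third case: going from B3LYP-D3(BJ)/def2-SVP to PBE0-D3(BJ)/def2-TZVP//B3LYP-D3(BJ)/def2-SVP, in electronic energy in the gas phase, moves the barrier, counted from the separated molecules, by 0.6 kcal/mol: the two values count as about the same. Fourth case: going from B3LYP-D3(BJ)/def2-SVP to ωB97M-V/def2-TZVP//B3LYP-D3(BJ)/def2-SVP, in electronic energy in the gas phase, raises the barrier, counted from the separated molecules, by 5.6 kcal/mol. Fifth case: going from B3LYP-D3(BJ)/def2-SVP to ωB97X-D/def2-TZVP//B3LYP-D3(BJ)/def2-SVP, in electronic energy in the gas phase, raises the barrier, counted from the separated molecules, by 6.0 kcal/mol.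

Now the climb itself, in the same sequence. The starting value is a barrier of 17.4 kcal/mol in electronic energy above the separated molecules at B3LYP-D3(BJ)/def2-SVP in the gas phase. The first single point comes out with a barrier of 26.6 kcal/mol in electronic energy above the separated molecules at B3LYP/6-31G(d)//B3LYP-D3(BJ)/def2-SVP in the gas phase. The second carries a barrier of 21.0 kcal/mol in electronic energy above the separated molecules at B3LYP-D3(BJ)/def2-TZVP//B3LYP-D3(BJ)/def2-SVP in the gas phase. The third has a barrier of 18.0 kcal/mol in electronic energy above the separated molecules at PBE0-D3(BJ)/def2-TZVP//B3LYP-D3(BJ)/def2-SVP in the gas phase. The fourth has a barrier of 23.0 kcal/mol in electronic energy above the separated molecules at ωB97M-V/def2-TZVP//B3LYP-D3(BJ)/def2-SVP in the gas phase. The series ends on a barrier of 23.4 kcal/mol in electronic energy above the separated molecules at ωB97X-D/def2-TZVP//B3LYP-D3(BJ)/def2-SVP in the gas phase.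

What about the two ends of the path, the separated diene and heterodienophile on one side and the ring on the other? The calculation starts from a -33.6 kcal/mol reaction energy in electronic energy between the separate, relaxed molecules of the two sides at B3LYP-D3(BJ)/def2-SVP in the gas phase. The first single point has a -23.8 kcal/mol reaction energy in electronic energy between the separate, relaxed molecules of the two sides at B3LYP/6-31G(d)//B3LYP-D3(BJ)/def2-SVP in the gas phase. The second has a -25.7 kcal/mol reaction energy in electronic energy between the separate, relaxed molecules of the two sides at B3LYP-D3(BJ)/def2-TZVP//B3LYP-D3(BJ)/def2-SVP in the gas phase. The third has a -36.8 kcal/mol reaction energy in electronic energy between the separate, relaxed molecules of the two sides at PBE0-D3(BJ)/def2-TZVP//B3LYP-D3(BJ)/def2-SVP in the gas phase. The fourth has a -33.8 kcal/mol reaction energy in electronic energy between the separate, relaxed molecules of the two sides at ωB97M-V/def2-TZVP//B3LYP-D3(BJ)/def2-SVP in the gas phase. The fifth has a -33.9 kcal/mol reaction energy in electronic energy between the separate, relaxed molecules of the two sides at ωB97X-D/def2-TZVP//B3LYP-D3(BJ)/def2-SVP in the gas phase.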